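The ring of atoms in which the bonds change at the saddle point has six members, and all six stand labelled in the reaction as drawn: `CO/[CH:9]=[CH:1]/[CH:5]=[CH2:7].N#C[C:3]#[CH:4]>>CO[C@@H:9]1[CH:1]=[CH:5][CH2:7][C:3](C#N)=[CH:4]1`. As drawn, from left to right, this step is a Diels-Alder reaction with an alkyne as the dienophile.

Which atoms does the diene bring? The diene, `CO/[CH:9]=[CH:1]/[CH:5]=[CH2:7]`, brings four of the six, in the chain C9, C1, C5, C7. Its double bonds are C9-C1 and C5-C7, and a single bond, C5-C1, joins them. C9 stands at one end of the chain and bears a methoxy group and a hydrogen. C7 stands at the other end and is a methylene end. C1 and C5 each bear one hydrogen.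

Which atoms does the alkyne bring? The alkyne, `N#C[C:3]#[CH:4]`, brings the remaining two, C3 and C4, joined by a triple bond. C3 bears the cyano group, and C4 bears a hydrogen. The carbon and nitrogen of the cyano group stay outside the ring.

Which ends meet? The labels pair the methylene end with the cyano-bearing carbon: the new bond C7-C3 forms. They pair the methoxy-bearing end with the hydrogen-bearing alkyne carbon: the new bond C9-C4 forms. Two bonds form, and none breaks.

What becomes of the bonds already present? C5-C1 rises to a double bond. C7-C5 drops to a single bond, and so does C1-C9. C3-C4 drops to a double bond.

What is new in the product, `CO[C@@H:9]1[CH:1]=[CH:5][CH2:7][C:3](C#N)=[CH:4]1`? It has a six-membered carbon ring with double bonds on two opposite sides. C9 is now a stereocentre of that ring, bearing its methoxy group and its hydrogen, and the cyano group sits on a doubly bonded ring carbon.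

Counted from the separated molecules; in this class two molecules meet at the saddle point; all at B3LYP-D3(BJ)/def2-SVP, geometries and harmonic frequencies too, as ideal gases at 298.15 K and 1 atm each. A Gibbs free energy of activation adds to the electronic barrier the changes in zero-point energy, thermal enthalpy and, times minus the temperature, entropy. This reaction's barrier: 14.1 kcal/mol in electronic energy, 26.3 kcal/mol in free energy; the correction is +12.2 kcal/mol. By itself the entropy term is +12.1 kcal/mol: two molecules that moved freely are one unit at the saddle point, and that motion is now vibration. 78 reactions of the class are counted: their median correction is +12.2 kcal/mol, and four of five run from +11.3 kcal/mol to +12.6 kcal/mol; here it lies inside that range. Among these reactions a correction of +12.2 kcal/mol brought the electronic barrier to the one in free energy, within a margin of 0.9 kcal/mol, in at least four cases in five. Here: 26.3 kcal/mol by the sum, 26.3 kcal/mol by the calculation: 0.0 kcal/mol apart, inside the margin.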